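At the reactant end of the path, before any bond has started to change, the two partners are still separate molecules, and the reaction as drawn takes them into one: `CCC[C:7](CCC)=[O+:3][O-:9].[OH2:1]>>CCC[C:7](CCC)([O:3][OH:9])[OH:1]`. As drawn, from left to right, this step is a gas-phase addition of the O-H bond of a single water or alcohol molecule across a carbonyl oxide.

What does the carbonyl oxide carry at its reacting atoms? Its three heavy atoms of interest run in a chain: C7, O3, O9. C7 is double-bonded to O3 and bears two identical propyl groups and no hydrogen. Each propyl group is joined to C7 through a methylene end, and that methylene carbon is the atom next to the reacting centre. O3 carries the formal positive charge and has C7 and O9 as its neighbours. O9 closes the chain, carries the formal negative charge and has O3 as its one neighbour.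

What does the water bring? Its oxygen, O1, carries two hydrogens: H1 and one that bears no label. No group other than hydrogen sits on O1. The unnamed hydrogen stays on O1 from one end of the reaction to the other, and H1 is the atom that moves.

Which bonds have to change? Two bonds form and one breaks. C7-O1 forms, joining the water oxygen to the carbon that bears the propyl groups. O9-H1 forms at the terminal oxygen of the chain. O1-H1 breaks, so H1 passes from the water oxygen to O9 in the same step. As drawn, C7-O3 drops to a single bond, and it counts neither among the bonds that form nor among those that break.

What stands at the product end? A single molecule, `CCC[C:7](CCC)([O:3][OH:9])[OH:1]`. C7 now has four single bonds: to the two propyl groups, to O1 and to O3. O1 is a hydroxyl oxygen, holding the unnamed hydrogen. O3 is joined to O9, and O9 bears the former H1, which makes a hydroperoxy group. The hydroxyl and hydroperoxy groups therefore share one carbon, C7. The formal charges on O3 and O9 are gone, and the two propyl groups on C7 are as they were at the reactant end.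

At B3LYP-D3(BJ)/def2-SVP in the gas phase: electronic energies, counted from the complex of the two partners; a bond's progress is the share made of its change in Wiberg bond order between the path's two ends. This step's barrier is 9.5 kcal/mol and its reaction energy -28.0 kcal/mol. The saddle point in numbers: C7-O1 2.03 Å (bond order 0.33), O9-H1 1.41 Å (bond order 0.32) and O1-H1 1.10 Å (bond order 0.58).

29%: so far, on the mean, the three forming and breaking bonds have come at the saddle point; over 79 steps of the class, computed alike, the median is 27%, and the middle eight tenths run from 20% to 32%: this step lies inside that span. Cut in two at their median reaction energy, -31.0 kcal/mol, these steps part so: the more downhill half has its saddle points at a median of 23%, the other half at 29%: in this class the bonds have come less far at the saddle points of the more downhill steps; this step is of the less downhill half. Its class beside two others computed alike, in the order of their median reaction energies; each gives that median and the median of how far the bonds have come at the saddle points: a 1,3-dipolar cycloaddition of a nitrile ylide to an imine, 35 steps: -56.2 kcal/mol, 26%; this step's class, 79 steps: -31.0 kcal/mol, 27%; a loss of dihydrogen from a cyclohexa-1,4-diene to an arene, 113 steps: -2.4 kcal/mol, 48%. Within 7 points of the median of this step's class: there lie eight of ten or more of its steps, and so much a next step of the class has to allow for; less far the more downhill that next step is.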